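Notes for later, on one step. The forecaster could see the structures, the bonds that change, the level, the medium and what was asked, and it could see no number from the calculation. The reaction as drawn is `O=C(c1c(O)[c:3]([cH:9][c:5]([cH:1]1)Cc1ccc(F)cc1)[O:8][CH2:11][CH:6]=[CH2:2])c1ccc(cc1)Oc1ccccc1>>c1cc(ccc1C(=O)C1[CH:1]=[C:5](Cc2ccc(cc2)F)[C@@H:9]([CH2:2][CH:6]=[CH2:11])[C:3](C=1O)=[O:8])Oc1ccccc1`.

In kind, the step is the Claisen rearrangement of an allyl aryl ether.

Reading the drawing: in the reactant, O8 sits on ring carbon C3 and carries the allyl chain through C11, with C2 as the far terminal carbon. C9 is the ring carbon next to C3, and it bears one hydrogen. Its other ring neighbour, C5, bears the fluorobenzyl group. On the other side of C3 come a ring carbon with a hydroxyl group and then one with the aryl ketone. C2-C9 forms and C11-O8 breaks. C2-C6 becomes a single bond, while C6-C11 and O8-C3 each rise to a double bond. In the product the ring is no longer aromatic, and C9 holds its hydrogen plus the allyl chain.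

The forecaster reasoned that the main cost would be the ring giving up its aromatic character. It thought the step should be noticeably more demanding than the aliphatic version. It reasoned that the acyl group would pull electrons from the ring, while the oxygen donors would push density onto C9, though it was mistaken about the hydroxyl group, which is meta to C9; only O8 can donate there by resonance. It expected these effects to partly offset one another. It concluded that the barrier should stay close to that of the unsubstituted parent. For the transition state, the forecaster pictured C11-O8 as clearly stretched. It thought C2-C9 should be the longer of the two because bond breaking would run ahead of bond making.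

Now the energies. A neural network potential named OrbMol v2 yielded both geometries and energies. The measure is gas-phase electronic energy, from the reactant-side minimum, unless noted. The step has a reaction energy that comes to 7.5 kcal/mol from one end of the path to the other. The saddle point comes with a barrier of 36.1 kcal/mol. The blind guess of 36.0 kcal/mol for the barrier lay 0.1 kcal/mol too low. The path started from a single initial conformer.

How far have the bonds changed at the saddle point? The Wiberg bond orders are those of GFN2-xTB. For the two drawn bonds the calculation gives a C2-C9 bond order of 0.37 at the transition state and a C11-O8 bond order of 0.35. Inside the ring there are a C3-C9 bond order of 1.23, a C9-C5 bond order of 1.19 and a C5-C1 bond order of 1.61. Around the allyl chain and at O8 sit a C2-C6 bond order of 1.46, a C6-C11 bond order of 1.46 and an O8-C3 bond order of 1.44.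

Now the lengths, beginning with the carbon-oxygen bond. The reactant has C11-O8 of length 1.44 Å in the path's first minimum. The saddle point has C11-O8 at 2.02 Å at the saddle. The guess of 2.15 Å for C11-O8 turned out 0.13 Å too long.

Then the new carbon-carbon bond. The product has C2-C9 at 1.56 Å at the product end. The saddle point has C2-C9 at 2.12 Å in the transition state. The forecast of 2.35 Å for C2-C9 was 0.23 Å too long. The potential was fitted to ωB97M-V/def2-TZVPD. The energy of the saddle point was lowered by three tenths of a kcal/mol, to match DFT on similar steps.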